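`CO[C@@H:1]1[C:8](=O)[CH:4]=[C:6]1C1CC1`

A: Start with what is drawn. A methoxy group sits on C1, a cyclopropyl group sits on C6, and C8 carries the carbonyl oxygen. C4 lies between C6 and C8 and bears one hydrogen.

B: What ring holds these atoms?

A: The reactant has a ring of four atoms, and the cyclopropyl group hangs on it as a separate ring of three. The step as drawn is `CO[C@@H:1]1[C:8](=O)[CH:4]=[C:6]1C1CC1>>CO/[CH:1]=[C:6](/C1CC1)[CH:4]=[C:8]=O`.

B: So which bonds change?

A: C8-C1 breaks. C6-C1 rises to a double bond, C4-C6 drops to a single bond, and C8-C4 rises to a double bond. On the right, C1 still carries the methoxy group, C6 still carries the cyclopropyl group, and C8 keeps its oxygen.

B: Does anything form between atoms that were unbonded?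

A: Nothing does, as drawn. The three-membered ring is also untouched, with none of its bonds among those that change.

B: What do we call the step?

A: As drawn, from left to right, this step is an electrocyclic ring opening of a cyclobutenone to a vinylketene.

B: What would someone expect from the structures alone?

A: The forecaster reasoned that the whole change should pass through one cyclic transition state. The path would then have one stage.

B: And what would fix the height of the barrier?

A: The forecaster pictured the barrier as set by how far C8-C1 must stretch before the termini have rotated enough for the new overlap to compensate. It reasoned that the methoxy group on C1 should lower the barrier, since its lone pair could mix into the breaking bond. The forecaster thought the cyclopropyl group on C6 should give slight further help. The forecaster judged that the carbonyl at C8 would weaken C8-C1 as the forming ketene unit accepted electron density.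

B: Where should the transition state sit?

A: The forecaster expected it roughly midway. The breaking bond would be stretched, while the termini would be only partly rotated and the ketene only partly developed.

B: Then let us walk along the path. What conventions do we use?

A: Energies are given in electronic energy at B3LYP-D3(BJ)/def2-SVP in the gas phase, unless something else is named, and a barrier is counted from the minimum at the reactant end of the path. For the bonds, the bond orders are of Wiberg's kind, in the IAO basis and the charges are IAO charges.

B: Where on the path does the transition state lie?

A: The transition state comes at 54% of the stretch of the path in which the bonds change. The breaking bond is the thing to inspect at that saddle point: 54% into the stretch of the path in which the bonds change, the electronic energy at B3LYP-D3(BJ)/def2-SVP in the gas phase stands at 31.9 kcal/mol above the minimum at the reactant end of the path; C8-C1 is 2.10 Å long (bond order 0.41).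

B: At which point is C8-C1 midway through its change?

A: C8-C1 is half changed at 48% of the stretch of the path in which the bonds change.

B: How high is the climb, counted properly?

A: The climb comes out as a barrier of 31.9 kcal/mol in electronic energy above the minimum at the reactant end of the path at B3LYP-D3(BJ)/def2-SVP in the gas phase. Beside it stands a barrier of 35.0 kcal/mol in electronic energy above the minimum at the reactant end of the path at ωB97M-V/def2-TZVP//B3LYP-D3(BJ)/def2-SVP in the gas phase.

B: What became of the forecast?

A: On the height, the blind forecast of 25.0 kcal/mol for the barrier in electronic energy above the minimum at the reactant end of the path at B3LYP-D3(BJ)/def2-SVP in the gas phase lies 6.9 kcal/mol under the calculated value. The blind forecast that the transition state would be central holds: judged by how far the bond changes have come, the transition state is central. As to the course of the path, the forecast that the path would run in one stage holds: the path has a single stage.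

B: And past the saddle point, what does C8-C1 look like?

A: Next on the path, 93% into the stretch of the path in which the bonds change, the electronic energy at B3LYP-D3(BJ)/def2-SVP in the gas phase stands at 21.2 kcal/mol above the minimum at the reactant end of the path; C8-C1 is 2.43 Å long (bond order 0.12). The point at 93% of that stretch is not the path's end: its energy stands 28.2 kcal/mol above the minimum at the product end of the path. The step has a reaction energy in electronic energy between the minima at the two ends of the path at B3LYP-D3(BJ)/def2-SVP in the gas phase that comes to -7.0 kcal/mol.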